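Bonds to make and break in `[OH+]=C([CH:3]=[CH2:1])/[CH:2]=[CH:4]/C1CC1>>OC1=[CH:2][C@@H:4](C2CC2)[CH2:1][CH+:3]1`: C1-C4 forms, and no bond breaks outright. C1-C3 drops to a single bond, and C2-C4 drops to a single bond. Tally at the labelled atoms: one new bond, two double bonds given up.

Now read the left side slowly. It is a ketone protonated on oxygen, so the positive formal charge stands on the oxygen atom. The carbon bearing that oxygen, call it the central carbon, carries two arms. One arm is a vinyl group: C3 is joined to the central carbon, and C1 is its methylene end. In the other arm, C2 is joined to the central carbon and double-bonded to C4, and C4 carries the cyclopropyl group. That double bond is drawn trans.

Which ends can reach each other? Walk along the chain: C1, C3, the central carbon, C2, C4. That makes five carbons in a row with C1 and C4 at the outer ends, so joining those two closes a five-membered ring.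

The right side has exactly that ring. C1 is now a ring methylene group bonded to C3 and C4. C4 bears one hydrogen and the cyclopropyl group, and it is a stereocentre as drawn. The three-membered ring is intact on both sides. The oxygen is now a neutral hydroxyl group on the central carbon, and that carbon is double-bonded to C2. The positive formal charge stands on C3, so the species is a cation at both ends of the step.

How high is the saddle point between these two ends?

Energies are electronic, at B3LYP-D3(BJ)/def2-SVP; the barrier is counted from the minimum at the reactant end of the path; each number in a solvent rests on single points at the gas-phase geometries and is set against the gas phase; 0.5 kcal/mol or less counts as about the same. In the calculation, forming C1-C4 takes a barrier of 24.0 kcal/mol in the gas phase. The conductor-like model lowers the barrier by 2.2 kcal/mol in acetonitrile and lowers it by 1.2 kcal/mol in toluene. SMD lowers the barrier by 3.1 kcal/mol in acetonitrile and lowers it by 1.9 kcal/mol in toluene. Between the conductor-like model and SMD the barrier differs most for acetonitrile: by 0.9 kcal/mol, SMD's being the lower. Charges are IAO charges. The labelled atoms are C1, the methylene end of the vinyl arm, C3, its neighbour on that arm, C2, the carbon of the other arm bonded to the central carbon, and C4, the carbon bearing the cyclopropyl group; at them C1-C4 forms, and C1-C3 and C2-C4 each drop to a single bond. Signs aside, the labelled atoms bear 0.18 e less charge at the transition state than at the reactant end of the path. Of every 100 steps computed alike whose labelled atoms bear over 0.10 e less charge, signs aside, at the transition state, acetonitrile in the conductor-like model lowers the barrier in 31, leaves it about the same in 36 and raises it in 33: this step is one of the 31 with the lower barrier; in SMD acetonitrile lowers this step's barrier.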